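`CCC[C:1]1=[CH:8][CH:10]=[C:2](C)[CH2:9][CH2:3]1.[CH:11]#[CH:5]`

Propyl on C1, methyl on C2, and those two ring carbons are the neighbours of the reacting atoms: C3 is joined to C1, C9 to C2, and C3 and C9, both methylene carbons, are bonded to each other. The ring of `CCC[C:1]1=[CH:8][CH:10]=[C:2](C)[CH2:9][CH2:3]1` has six carbons, with its two drawn double bonds at C1-C8 and C10-C2, linked through C8-C10. The other molecule is ethyne, `[CH:11]#[CH:5]`, which carries one hydrogen on each of C11 and C5 and no other group. Labelled, the whole step reads `CCC[C:1]1=[CH:8][CH:10]=[C:2](C)[CH2:9][CH2:3]1.[CH:11]#[CH:5]>>CCC[c:1]1[cH:8][cH:10][c:2](C)[cH:9][cH:3]1.[CH2:11]=[CH2:5]`. As drawn, from left to right, this step is a transfer of two hydrogens from a cyclohexadiene to an alkyne, drawn as one step. Note the pairing: H9-C9 and C3-H3 break, H9-C11 and H3-C5 form, all in the same step, and C11-C5 drops to a double bond. New in the products: a benzene ring, `CCC[c:1]1[cH:8][cH:10][c:2](C)[cH:9][cH:3]1`, where C9 and C3 each bear one hydrogen, and ethene, `[CH2:11]=[CH2:5]`, with two hydrogens on each of C11 and C5. Both barriers are electronic energies in the gas phase, counted from the separated molecules, on geometries from B3LYP-D3(BJ)/def2-SVP. At B3LYP-D3(BJ)/def2-SVP this step's barrier is 23.0 kcal/mol, at ωB97M-V/def2-TZVP 33.7 kcal/mol: a move by +10.7 kcal/mol. For that change the class's median is +11.0 kcal/mol over 46 steps computed alike; eight of ten lie between +10.8 kcal/mol and +11.4 kcal/mol; this step lies under the lower end of that span. The ωB97M-V/def2-TZVP barrier of a next step computed alike is estimated from its B3LYP-D3(BJ)/def2-SVP barrier by adding the class's median, and 0.4 kcal/mol is the allowance: for eight of ten or more of the counted steps the allowance was enough. Taken as it is, this step's barrier at B3LYP-D3(BJ)/def2-SVP misses the one at ωB97M-V/def2-TZVP by 10.7 kcal/mol; the sum with the median, 34.0 kcal/mol, is 0.3 kcal/mol off, within the allowance; the allowance is the greater distance from the median to an end of the span, so a step past the end nearer the median may still lie within it. This step is not among the 46 steps counted.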